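Bonds to break, read off `C[C:2]1=[CH:3][C@H:9](C)[C:5](=[O:4])[CH2:6]1>>C[C:2](/[CH:3]=[CH:9]/C)=[CH2:6].[C-:5]#[O+:4]`: C9-C5 and C6-C5, both at C5. The step drawn here, read from left to right, is a cheletropic loss of carbon monoxide from a cyclic ketone to a diene. The reactant is a five-membered ring ketone: C5 carries O4 as its carbonyl oxygen and stands in the ring between C9 and C6, and the ring also holds a double bond between C2 and C3. C6 is a methylene, C2 bears a methyl group, C3 bears one hydrogen, and C9 bears one hydrogen and a methyl group and is a drawn stereocentre. In the diene, C3-C9 rises to a double bond, C2-C6 rises to a double bond, and C3-C2 drops to a single bond, with C3-C9 drawn trans. C5-O4 rises to a triple bond in free carbon monoxide, drawn with a formal negative charge on C5 and a formal positive charge on O4. Every structure stays as optimised in the gas phase; a solvent model changes the energy alone; one level serves throughout, B3LYP-D3(BJ)/def2-SVP, and the energies are electronic; each barrier stands above the reactant at its lowest located minimum. This step's barrier is 52.8 kcal/mol in the gas phase and 54.0 kcal/mol in a conductor-like polarizable continuum model of toluene: the change of medium shifts the barrier by +1.2 kcal/mol. Among the steps counted for the class, 453 in all, eight of ten shifts lie from +0.6 kcal/mol to +1.4 kcal/mol, around a median of +1.1 kcal/mol; this step belongs to those counted and lies within that span. Where a further step of this class comes in, add 1.1 kcal/mol to its barrier in the gas phase to estimate the one in the conductor-like model of toluene, plus or minus 0.5 kcal/mol, the farthest that the span runs from its median; such a margin leaves the continuum model's own error aside. On the present step 52.8 kcal/mol plus 1.1 kcal/mol comes out at 53.9 kcal/mol, while the conductor-like model of toluene gives 54.0 kcal/mol, and that leaves 0.1 kcal/mol, inside the margin; the barrier in the gas phase, left as it is, lies 1.2 kcal/mol from the value computed in the conductor-like model of toluene.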